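Which bonds change in `C[C:8](/[CH:3]=[C:6](/c1cccc(C#N)c1)[CH:1]=[CH2:7])=[C:2]=O>>C[C:8]1=[CH:3][C:6](c2cccc(C#N)c2)=[CH:1][CH2:7][C:2]1=O`, and how high is the barrier of this step?

C8 carries a methyl group and is doubly bonded to C2, which is in turn doubly bonded to oxygen, so these two carbons make up the ketene unit. Next to C8 stands C3, a carbon with one hydrogen and a double bond to C6. C6 carries a phenyl ring with a cyano group meta to the point of attachment, and it also bears C1. C1 has one hydrogen and a double bond to C7, the methylene carbon at the end of the chain.

As drawn, from left to right, this step is a six-electron ring closure of a dienylketene to a cyclohexa-2,4-dienone.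

The reactant has three carbon-carbon double bonds in its chain: C2-C8, C3-C6 and C1-C7. The six atoms run in the sequence C2, C8, C3, C6, C1, C7, from the ketene carbon to the methylene end. At one end, C2 bears the oxygen and C8; at the other, C7 bears two hydrogens and C1. C2-C7 forms, joining these two ends. Five further bonds change their order, and each of them keeps its two atoms. C2-C8 drops to a single bond, C3-C6 drops to a single bond, and C1-C7 drops to a single bond. C8-C3 rises to a double bond, and C6-C1 rises to a double bond. The carbon-oxygen double bond at C2 is drawn on both sides, and the methyl group and the cyano-bearing phenyl ring remain on their carbons. What is new in the product is a six-membered carbon ring closed by the new bond, in which C2 is a ketone carbon bonded to C7 and C8, and C7 is a ring methylene.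

In this class one molecule passes through the saddle point; level, geometries and harmonic frequencies: B3LYP-D3(BJ)/def2-SVP; an ideal gas, 298.15 K, 1 atm; barriers count from the minimum at the reactant end of the path. A Gibbs free energy of activation adds to the electronic barrier the changes in zero-point energy, thermal enthalpy and, times minus the temperature, entropy. The barrier goes from 6.5 kcal/mol in electronic energy to 7.0 kcal/mol in free energy: by +0.5 kcal/mol. By itself the entropy term is +1.5 kcal/mol: on one molecule's way to the saddle point, translation and nearly all rotation stay as they were. 53 reactions of the class are counted: their median correction is +1.0 kcal/mol, and four of five run from +0.6 kcal/mol to +1.2 kcal/mol; here it lies under that range. For a further reaction of the class: its electronic barrier plus 1.0 kcal/mol, margin 0.4 kcal/mol: enough in at least four of five counted reactions. This reaction's own sum, 7.5 kcal/mol, misses the computed 7.0 kcal/mol by 0.5 kcal/mol: outside the margin.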